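In `CC(=O)[N-:1][N+:6](C)=[CH2:3].C[CH:8]=[CH2:5]>>CC(=O)[N:1]1[N:6](C)[CH2:3][CH2:5][C@@H:8]1C`, two bonds form, C3-C5 and N1-C8, while C3-N6 drops to a single bond and C5-C8 drops to a single bond. The step drawn here, read from left to right, is a 1,3-dipolar cycloaddition of an azomethine imine to an alkene. The azomethine imine `[CH2:3]=[N+:6](C)[N-:1]C(C)=O` has three reacting atoms in a row: N1 carries the formal negative charge and an acetyl group, N6 carries the formal positive charge and a methyl group, and C3 is an unsubstituted methylene end double-bonded to N6. The alkene `[CH2:5]=[CH:8]C` is propene. Its C5 is the unsubstituted methylene end of the double bond, and C8 is the other alkene carbon, with one hydrogen and a methyl group. The product `CC(=O)[N:1]1[C@@H:8](C)[CH2:5][CH2:3][N:6]1C` has a new five-membered ring made of N1, N6, C3, C5 and C8, and it carries no formal charges; C8, now bonded to the acetyl-bearing N1, is a stereocentre drawn as one configuration. Geometries from B3LYP-D3(BJ)/def2-SVP; on them electronic energies in the gas phase, barriers from the separated molecules. This step's numbers are for its endo transition state, which lies above the exo one. The barrier of this step: 15.5 kcal/mol at B3LYP/def2-SVP; 7.0 kcal/mol at B3LYP-D3(BJ)/def2-SVP; the move, -8.5 kcal/mol. Over 97 steps of the class, computed alike, that change has a median of -9.5 kcal/mol; its middle eight tenths run from -10.3 kcal/mol to -8.2 kcal/mol: this step lies inside that span. What carries over to a next step computed alike is the barrier at B3LYP/def2-SVP plus the class's median, with an allowance of 1.3 kcal/mol, as an estimate of the barrier at B3LYP-D3(BJ)/def2-SVP: eight of ten or more of the counted steps lay inside. This step's own barriers, 15.5 kcal/mol at B3LYP/def2-SVP and 7.0 kcal/mol at B3LYP-D3(BJ)/def2-SVP, differ by 8.5 kcal/mol; once the median is added the distance is 1.0 kcal/mol (the sum: 6.0 kcal/mol): within the allowance. This step is itself among the 97 steps counted.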